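The question is which bonds are made and which bonds change between the labelled atoms in `CC(=O)c1ccc([C:9](=[O:1])[CH:6]=[C:4]=[O:7])cc1.CO[C:2]#[CH:3]>>CO[c:2]1[o:1][c:9](-c2ccc(C(C)=O)cc2)[cH:6][c:4](=[O:7])[cH:3]1`. As drawn, from left to right, this step is a [4+2] cycloaddition of an alpha-oxoketene with an alkyne to a 4H-pyran-4-one.

Two bonds have to be made, O1-C2 and C4-C3, and none has to be broken. In the ketene `CC(=O)c1ccc([C:9](=[O:1])[CH:6]=[C:4]=[O:7])cc1`, C9 is a ketone carbon: it is doubly bonded to O1 and carries a phenyl ring, which has an acetyl group in the para position. C9 is joined by a single bond to C6, a carbon with one hydrogen. C6 is doubly bonded to C4, the central ketene carbon, and C4 is doubly bonded to O7. The alkyne `[CH:3]#[C:2]OC` is a short molecule: C2 bears a methoxy group and is triply bonded to C3, the terminal carbon with one hydrogen. The new bond O1-C2 joins the ketone oxygen to the methoxy-bearing alkyne carbon. The new bond C4-C3 joins the central ketene carbon to the terminal alkyne carbon. The product `CO[c:2]1[cH:3][c:4](=[O:7])[cH:6][c:9](-c2ccc(C(C)=O)cc2)[o:1]1` has a six-membered ring of O1, C9, C6, C4, C3 and C2. In the ring as drawn, O1-C9 drops to a single bond, C9-C6 rises to a double bond, C6-C4 drops to a single bond, and C2-C3 drops to a double bond. C2 now carries two oxygens, O1 and the methoxy oxygen. C9 carries O1 and the phenyl ring, and C4 is the ring's carbonyl carbon, flanked by C3 and C6.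

The barriers told here are electronic energies, all at B3LYP-D3(BJ)/def2-SVP; a barrier is counted from the separated molecules; every structure stays as optimised in the gas phase; a solvent model changes the energy alone. This step has a barrier of 2.6 kcal/mol in the gas phase and one of 4.2 kcal/mol in a conductor-like polarizable continuum model of toluene; the shift with the change of medium is +1.6 kcal/mol. Among the steps counted for the class, 277 in all, the shift of the barrier has +1.4 kcal/mol as its median and +0.8 kcal/mol to +1.8 kcal/mol as the span of eight in ten; this step is one of the counted; it lies within that span. Turning to a further step of this class, the class's rule gives that step's barrier in the conductor-like model of toluene as the one in the gas phase plus 1.4 kcal/mol, plus or minus 0.6 kcal/mol, the span's greatest distance from the median; the margin tells how well the one medium's barrier can stand in for the other's, nothing on the continuum model's accuracy. Carried out on this step, the rule gives 2.6 kcal/mol plus 1.4 kcal/mol, that is 4.0 kcal/mol, while the conductor-like model of toluene gives 4.2 kcal/mol; the two lie 0.2 kcal/mol apart, inside the margin; without the 1.4 kcal/mol of the rule the gap is 1.6 kcal/mol.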